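`CC(C)(C)[S:7][O:9][CH2:5][C:4]#[C:6]C1CC1`

Five reacting atoms make up the ring at the saddle point in which the bonds change: S7, O9, C5, C4 and C6, in the step `CC(C)(C)[S:7][O:9][CH2:5][C:4]#[C:6]C1CC1>>CC(C)(C)[S@:7](=[O:9])[C:6](C1CC1)=[C:4]=[CH2:5]`. The step drawn here, read from left to right, is a [2,3]-sigmatropic rearrangement of a propargylic sulfenate to an allenyl sulfoxide.

On the left, S7 carries a tert-butyl group and is joined to O9. O9 is joined to the methylene carbon C5, C5 is joined to C4, and C4 is tied by a triple bond to C6, which bears the cyclopropyl ring. On the right, S7 sits on C6 and keeps its tert-butyl group, and O9 is bound to sulfur alone. So C6-S7 forms and C5-O9 breaks. C4-C5 rises to a double bond, and O9-S7 rises to a double bond. C6-C4 is drawn as a triple bond on the left and as a double bond on the right, and C6, C4 and C5 end as a chain joined by two double bonds.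

How high does the saddle point of this step stand above the reactant, and how far does that number differ from one level to another? What energy separates the two ends of the step at each level? The saddle point and the minima on both sides were optimised at B3LYP-D3(BJ)/def2-SVP, and each other level is a single point on those structures. The level is B3LYP-D3(BJ)/def2-SVP in the gas phase, the energies are given in electronic energy and a barrier is counted from the reactant at its lowest located minimum, unless something else is named.

The first single point exchanges the basis set alone, and from B3LYP-D3(BJ)/def2-SVP to B3LYP-D3(BJ)/6-31G(d)//B3LYP-D3(BJ)/def2-SVP the barrier, counted from the reactant at its lowest located minimum, falls by 1.3 kcal/mol; both barriers are in electronic energy in the gas phase. The second exchanges functional and basis set, and from B3LYP-D3(BJ)/def2-SVP to PBE0-D3(BJ)/def2-TZVP//B3LYP-D3(BJ)/def2-SVP the barrier, counted from the reactant at its lowest located minimum, falls by 3.7 kcal/mol; both barriers are in electronic energy in the gas phase. At the third, from B3LYP-D3(BJ)/def2-SVP to ωB97M-V/def2-TZVP//B3LYP-D3(BJ)/def2-SVP the barrier, counted from the reactant at its lowest located minimum, rises by 1.5 kcal/mol; both barriers are in electronic energy in the gas phase. At the fourth, from B3LYP-D3(BJ)/def2-SVP to ωB97X-D/6-311+G(d,p)//B3LYP-D3(BJ)/def2-SVP the barrier, counted from the reactant at its lowest located minimum, rises by 4.1 kcal/mol; both barriers are in electronic energy in the gas phase.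

What, then, are the barriers themselves? One set of structures, the saddle point and the minima on both sides as optimised at B3LYP-D3(BJ)/def2-SVP, gives a barrier in electronic energy above the reactant at its lowest located minimum in the gas phase of 21.1 kcal/mol at B3LYP-D3(BJ)/def2-SVP, 19.8 kcal/mol at B3LYP-D3(BJ)/6-31G(d), 17.4 kcal/mol at PBE0-D3(BJ)/def2-TZVP, 22.6 kcal/mol at ωB97M-V/def2-TZVP and 25.2 kcal/mol at ωB97X-D/6-311+G(d,p).

Now the two ends of the step. The calculation arrives at a reaction energy that comes to 3.1 kcal/mol in electronic energy between the reactant and the product, each at its lowest located minimum at B3LYP-D3(BJ)/def2-SVP in the gas phase. Next comes a reaction energy that comes to 1.1 kcal/mol in electronic energy between the reactant and the product, each at its lowest located minimum at B3LYP-D3(BJ)/6-31G(d)//B3LYP-D3(BJ)/def2-SVP in the gas phase. The second single point brings a reaction energy that comes to -7.8 kcal/mol in electronic energy between the reactant and the product, each at its lowest located minimum at PBE0-D3(BJ)/def2-TZVP//B3LYP-D3(BJ)/def2-SVP in the gas phase. The third brings a reaction energy that comes to -3.8 kcal/mol in electronic energy between the reactant and the product, each at its lowest located minimum at ωB97M-V/def2-TZVP//B3LYP-D3(BJ)/def2-SVP in the gas phase. The fourth brings a reaction energy that comes to 2.7 kcal/mol in electronic energy between the reactant and the product, each at its lowest located minimum at ωB97X-D/6-311+G(d,p)//B3LYP-D3(BJ)/def2-SVP in the gas phase.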